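What sits on the reacting atoms can be read straight off the drawing: `[CH2:3]=[O+:5][O-:6].c1csc([CH:1]=[CH2:2])c1>>c1csc([C@H:1]2[CH2:3][O:5][O:6][CH2:2]2)c1`. The step drawn here, read from left to right, is a 1,3-dipolar cycloaddition of a carbonyl oxide to an alkene. The carbonyl oxide `[CH2:3]=[O+:5][O-:6]` is a chain of three heavy atoms with a formal charge on each oxygen: plus on O5, minus on O6. C3, at the other end of the chain, is a methylene carbon with two hydrogens and a double bond to O5. The alkene `[CH2:2]=[CH:1]c1cccs1` is a vinyl group on a thiophene ring, attached at the ring carbon next to sulfur. C1 is the vinyl carbon that carries that ring and one hydrogen; C2 is the terminal methylene. Note for later: the thiophene ring is the one group other than hydrogen on any of the carbons that react. The right side has a single molecule, `c1csc([CH:1]2[CH2:3][O:5][O:6][CH2:2]2)c1`, neutral as drawn: a five-membered ring with two neighbouring oxygens and the thiophene ring as its substituent. Two bonds are new there. C3-C1 forms, joining the methylene end of the chain to the carbon bearing the thiophene ring. O6-C2 forms, joining the negatively charged oxygen to the terminal methylene. O5, the middle atom of the chain, gets no new bond. C3-O5 drops to a single bond, and C1-C2 drops to a single bond. Both formal charges are gone on the product side. A single level serves throughout, B3LYP-D3(BJ)/def2-SVP in the gas phase, for geometries and harmonic frequencies too; the class is one in which two molecules become one; both reaction energies are taken between the separate, relaxed molecules of the two sides, the reactant side's energy being taken off the product side's. This step's reaction energy is -63.0 kcal/mol in electronic energy and -57.7 kcal/mol with zero-point energy: a correction of +5.3 kcal/mol. Every vibration keeps some energy even at absolute zero, its zero-point energy; where two molecules join, part of their translation and rotation turns into new vibrations, which add to the product side's zero-point energy. Class aside, over 22,029 computed steps in which two molecules become one, none larger than 28 non-hydrogen atoms, the corrections centre on a median of +4.5 kcal/mol, with four in five between +3.4 kcal/mol and +5.6 kcal/mol; where no class is known, add 4.5 kcal/mol to the electronic reaction energy and keep a margin of 1.1 kcal/mol. That count is mostly of cycloadditions, though, and a whole class of any kind can lie outside its margin. In this one class 241 steps are counted: median correction +5.1 kcal/mol, four fifths of them between +4.5 kcal/mol and +5.5 kcal/mol; this step lies inside that range. Knowing the class sharpens the estimate: add 5.1 kcal/mol to the electronic reaction energy of a further step to reach the one with zero-point energy, margin 0.6 kcal/mol (how far that range reaches from its median); what the margin covers is the correction's spread, not the error of a reaction energy. This step by the coarser rule: -58.5 kcal/mol, against -57.7 kcal/mol from the calculation, a gap of 0.8 kcal/mol, inside that rule's margin of 1.1 kcal/mol. By the class's median, -63.0 kcal/mol plus 5.1 kcal/mol, the estimate for this step is -57.9 kcal/mol: a gap of 0.2 kcal/mol to the computed -57.7 kcal/mol, inside the class's margin of 0.6 kcal/mol; on this step the class's rule is the closer of the two.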